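`CC(C)(C)O/[C:2]([CH:4]=[CH2:6])=[CH:5]/[CH:1]=[CH:8]\[CH3:9]>>CC(C)(C)O[C:2](=[CH:4]/[CH3:6])/[CH:5]=[CH:1]\[CH:8]=[CH2:9]`

`O=[N+]([O-])c1cccc(/[C:2]([CH:4]=[CH2:6])=[CH:5]/[CH:1]=[CH:8]\[CH3:9])c1>>O=[N+]([O-])c1cccc([C:2](=[CH:4]/[CH3:6])/[CH:5]=[CH:1]\[CH:8]=[CH2:9])c1`

Each of the two reactions drawn here, read from left to right, is a [1,7]-sigmatropic hydrogen shift.

Both the tert-butoxy member and the 3-nitrophenyl member share one carbon skeleton: an open chain of seven carbons, bonded in the sequence C6, C4, C2, C5, C1, C8, C9. In each reactant this chain is a conjugated triene with double bonds at C4-C6, C5-C2 and C8-C1; C6 is its methylene end, and C9 is its methyl end, which carries H9. In both reactions H9 passes from one end of the chain to the other: H9-C6 forms and H9-C9 breaks. In the same step C4-C6, C5-C2 and C8-C1 each drop to a single bond, while C2-C4, C1-C5 and C9-C8 each rise to a double bond. The one group that differs stands on C2. The tert-butoxy member has there an oxygen atom, itself bonded to a carbon with three methyl groups. The 3-nitrophenyl member has there a benzene ring, joined through a ring carbon, with its nitro group meta to that carbon. C2 takes part in neither H9-C6 nor H9-C9: it is an inner atom of the chain, two bonds from C6 and four bonds from C9, and the two chain bonds on it are C5-C2 and C2-C4. Each product is again a conjugated triene with the same group on C2, now with C6 as its methyl end and C9 as its methylene end.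

No structure is optimised anew for either level: the geometries are those of B3LYP-D3(BJ)/def2-SVP; no lower barrier is named where the two lie within 1.0 kcal/mol; the two barriers have one kind of zero: the reactant at its lowest located minimum; the barriers are told in electronic energy, in the gas phase. For the tert-butoxy member the barrier at M06-2X/def2-TZVP is 27.1 kcal/mol, for the 3-nitrophenyl member it is 26.0 kcal/mol: the 3-nitrophenyl member has the lower one, by 1.1 kcal/mol. At ωB97M-V/def2-TZVP one finds a barrier of 28.4 kcal/mol for the tert-butoxy member and of 27.6 kcal/mol for the 3-nitrophenyl member, a gap of 0.8 kcal/mol: too close to call. With the change of level the tert-butoxy member's barrier moves by +1.3 kcal/mol and the 3-nitrophenyl member's by +1.6 kcal/mol: the gap (the 3-nitrophenyl member's barrier less the tert-butoxy member's) goes from -1.1 kcal/mol to -0.8 kcal/mol and so moves by 0.3 kcal/mol. For the 164 pairs counted in this class, which 66 reactions make up, 1.4 kcal/mol is the median size of a barrier's move and 0.2 kcal/mol that of a gap's; eight of ten gaps move by 0.4 kcal/mol or less; counted over the 97 pairs whose gap is called at M06-2X/def2-TZVP: the same order at ωB97M-V/def2-TZVP in 87, the other order in none, too close to call in 10; this pair is one of those counted. Should a further pair of this class come up, what the gap is at M06-2X/def2-TZVP serves as the estimate at ωB97M-V/def2-TZVP, and 0.4 kcal/mol is what eight of ten keep within; against a gap's 0.2 kcal/mol, a barrier's own median move is 1.4 kcal/mol: twice as much or more; none of these numbers says how accurate either level is. This pair's gap moves by 0.3 kcal/mol, within the 0.4 kcal/mol that eight of ten keep; the 3-nitrophenyl member has the lower barrier at M06-2X/def2-TZVP; at ωB97M-V/def2-TZVP the two are too close to call.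

How often such an estimate holds was counted on some computed cases of the class; for further cases it may hold less often.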